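In `C[C:4](C)=[S:1]` two methyl groups sit on C4, the carbon that is double-bonded to S1. In `CO[C:8]([CH:2]=[CH2:5])=[CH2:7]` a methoxy group sits on C8, which is double-bonded to the methylene end C7 and singly bonded to C2, and C2 is double-bonded to the methylene end C5. The step as drawn is `CO[C:8]([CH:2]=[CH2:5])=[CH2:7].C[C:4](C)=[S:1]>>CO[C:8]1=[CH:2][CH2:5][S:1][C:4](C)(C)[CH2:7]1`. The step drawn here, read from left to right, is a hetero-Diels-Alder reaction of a diene with a thiocarbonyl compound. Two bonds form, C7-C4 and C5-S1, and a six-membered ring closes through C8, C2, C5, S1, C4 and C7. C8-C2 rises to a double bond, while C7-C8, C2-C5 and C4-S1 each drop to a single bond. The methoxy group stays on C8, and the two methyl groups stay on C4.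

The saddle point and the minima on both sides were optimised at B3LYP-D3(BJ)/def2-SVP, and every other level here is a single point on those geometries. How high is the barrier of this step? How far does that number differ from one level to another? Unless the sentence names something else, read every energy as electronic energy at B3LYP-D3(BJ)/def2-SVP in the gas phase and every barrier as measured from the separated molecules.

To begin with the dispersion term, at B3LYP-D3(BJ)/def2-SVP, in electronic energy, the D3(BJ) dispersion term lowers the barrier, counted from the separated molecules, by 10.7 kcal/mol. As for a change of basis set, from B3LYP-D3(BJ)/def2-SVP to B3LYP-D3(BJ)/6-31G(d)//B3LYP-D3(BJ)/def2-SVP the barrier, counted from the separated molecules, moves by 0.7 kcal/mol: the two values count as about the same; both barriers are in electronic energy in the gas phase. With another functional and another basis set, from B3LYP-D3(BJ)/def2-SVP to M06-2X/6-311+G(d,p)//B3LYP-D3(BJ)/def2-SVP the barrier, counted from the separated molecules, rises by 4.5 kcal/mol; both barriers are in electronic energy in the gas phase. A further basis set with that functional brings the next case, in which from B3LYP-D3(BJ)/def2-SVP to M06-2X/def2-TZVP//B3LYP-D3(BJ)/def2-SVP the barrier, counted from the separated molecules, rises by 6.3 kcal/mol; both barriers are in electronic energy in the gas phase. One further functional remains, and here from B3LYP-D3(BJ)/def2-SVP to ωB97X-D/def2-TZVP//B3LYP-D3(BJ)/def2-SVP the barrier, counted from the separated molecules, rises by 8.1 kcal/mol; both barriers are in electronic energy in the gas phase.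

What, then, are the barriers themselves? In the calculation, level after level on the same structures (the saddle point and the minima on both sides, from B3LYP-D3(BJ)/def2-SVP), the barrier in electronic energy above the separated molecules in the gas phase reads 7.4 kcal/mol at B3LYP-D3(BJ)/def2-SVP, 18.1 kcal/mol at B3LYP/def2-SVP, 6.7 kcal/mol at B3LYP-D3(BJ)/6-31G(d), 11.9 kcal/mol at M06-2X/6-311+G(d,p), 13.7 kcal/mol at M06-2X/def2-TZVP and 15.5 kcal/mol at ωB97X-D/def2-TZVP.

Does the energy of the whole step differ from level to level as well? For the level of the geometry, the calculation arrives at a reaction energy of -38.2 kcal/mol between the separate, relaxed molecules of the two sides, in electronic energy at B3LYP-D3(BJ)/def2-SVP in the gas phase. Next comes a reaction energy of -28.9 kcal/mol between the separate, relaxed molecules of the two sides, in electronic energy at B3LYP/def2-SVP//B3LYP-D3(BJ)/def2-SVP in the gas phase. The change of basis set brings a reaction energy of -38.0 kcal/mol between the separate, relaxed molecules of the two sides, in electronic energy at B3LYP-D3(BJ)/6-31G(d)//B3LYP-D3(BJ)/def2-SVP in the gas phase. Then stands a reaction energy of -40.1 kcal/mol between the separate, relaxed molecules of the two sides, in electronic energy at M06-2X/6-311+G(d,p)//B3LYP-D3(BJ)/def2-SVP in the gas phase. Beside it is a reaction energy of -39.1 kcal/mol between the separate, relaxed molecules of the two sides, in electronic energy at M06-2X/def2-TZVP//B3LYP-D3(BJ)/def2-SVP in the gas phase. The series ends with a reaction energy of -38.8 kcal/mol between the separate, relaxed molecules of the two sides, in electronic energy at ωB97X-D/def2-TZVP//B3LYP-D3(BJ)/def2-SVP in the gas phase.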